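I need two new bonds in `Br[c:9]1o[cH:2][cH:3][cH:8]1.FC[CH:6]=[O:4]>>FC[C@H:6]1[C@:9]2(Br)O[C@@H:2]([CH:3]=[CH:8]2)[O:4]1`: C9-C6 forms and C2-O4 forms. As drawn, no bond breaks outright. C9 carries the bromine and stands in the five-membered ring beside the ring oxygen. C2 is the other carbon beside that oxygen, so the ring oxygen ends up bridging C9 and C2. C6 and O4 are the carbonyl pair of the second molecule, and C6 also carries the fluoromethyl group.

Now the rest of the bookkeeping. C6-O4 drops to a single bond. C9-C8 drops to a single bond. C3-C2 drops to a single bond. C8-C3 rises to a double bond. As drawn, from left to right, this step is a hetero-Diels-Alder reaction of a diene with a heterodienophile.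

The reacting atoms form a ring of six atoms at the saddle point, and the shape there is endo. I fix the geometry now: the saddle point and the minima on both sides are optimised at B3LYP-D3(BJ)/def2-SVP. Every other level is a single point on those structures. Two questions stay open. How high is the barrier at each level? How far does each level stand from the geometry's own?

The level is B3LYP-D3(BJ)/def2-SVP in the gas phase, the energies are given in electronic energy and a barrier is counted from the separated molecules, unless something else is named. I start from the geometry's own level and find a 19.5 kcal/mol barrier at B3LYP-D3(BJ)/def2-SVP in the gas phase, in electronic energy, above the separated molecules.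

Now the single points, one functional after another, one basis set after another. The calculation gives a 25.1 kcal/mol barrier at B3LYP/6-31G(d)//B3LYP-D3(BJ)/def2-SVP in the gas phase, in electronic energy, above the separated molecules. Beside it stands a 26.8 kcal/mol barrier at B3LYP/def2-SVP//B3LYP-D3(BJ)/def2-SVP in the gas phase, in electronic energy, above the separated molecules. Next comes a 23.6 kcal/mol barrier at B3LYP-D3(BJ)/def2-TZVP//B3LYP-D3(BJ)/def2-SVP in the gas phase, in electronic energy, above the separated molecules. I switch functional and get a 16.2 kcal/mol barrier at PBE0-D3(BJ)/def2-SVP//B3LYP-D3(BJ)/def2-SVP in the gas phase, in electronic energy, above the separated molecules. The series closes with a 25.4 kcal/mol barrier at ωB97X-D/def2-TZVP//B3LYP-D3(BJ)/def2-SVP in the gas phase, in electronic energy, above the separated molecules.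

What separates the two sides of the step? I go through the levels once more. The geometry's own level has a 1.2 kcal/mol reaction energy at B3LYP-D3(BJ)/def2-SVP in the gas phase, in electronic energy, between the separate, relaxed molecules of the two sides. I write down a 6.4 kcal/mol reaction energy at B3LYP/6-31G(d)//B3LYP-D3(BJ)/def2-SVP in the gas phase, in electronic energy, between the separate, relaxed molecules of the two sides. Then I note an 8.4 kcal/mol reaction energy at B3LYP/def2-SVP//B3LYP-D3(BJ)/def2-SVP in the gas phase, in electronic energy, between the separate, relaxed molecules of the two sides. Next stands a 6.5 kcal/mol reaction energy at B3LYP-D3(BJ)/def2-TZVP//B3LYP-D3(BJ)/def2-SVP in the gas phase, in electronic energy, between the separate, relaxed molecules of the two sides. The change of functional brings a -6.0 kcal/mol reaction energy at PBE0-D3(BJ)/def2-SVP//B3LYP-D3(BJ)/def2-SVP in the gas phase, in electronic energy, between the separate, relaxed molecules of the two sides. I finish this round with a 2.8 kcal/mol reaction energy at ωB97X-D/def2-TZVP//B3LYP-D3(BJ)/def2-SVP in the gas phase, in electronic energy, between the separate, relaxed molecules of the two sides.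

Back to the barrier, and to the second question. I keep the same order of levels. With B3LYP-D3(BJ)/def2-SVP as the reference, B3LYP/6-31G(d)//B3LYP-D3(BJ)/def2-SVP gives a barrier, counted from the separated molecules, that is 5.6 kcal/mol higher, in electronic energy in the gas phase. The dispersion term gets its own line: at B3LYP-D3(BJ)/def2-SVP, in electronic energy, the D3(BJ) dispersion term lowers the barrier, counted from the separated molecules, by 7.3 kcal/mol. Next, with B3LYP-D3(BJ)/def2-SVP as the reference, B3LYP-D3(BJ)/def2-TZVP//B3LYP-D3(BJ)/def2-SVP gives a barrier, counted from the separated molecules, that is 4.1 kcal/mol higher, in electronic energy in the gas phase. Then, with B3LYP-D3(BJ)/def2-SVP as the reference, PBE0-D3(BJ)/def2-SVP//B3LYP-D3(BJ)/def2-SVP gives a barrier, counted from the separated molecules, that is 3.3 kcal/mol lower, in electronic energy in the gas phase. I close the series: with B3LYP-D3(BJ)/def2-SVP as the reference, ωB97X-D/def2-TZVP//B3LYP-D3(BJ)/def2-SVP gives a barrier, counted from the separated molecules, that is 5.9 kcal/mol higher, in electronic energy in the gas phase. Outside that comparison, ωB97M-V/def2-TZVP, which benchmarks usually find more accurate, gives this step a barrier of 21.5 kcal/mol and a reaction energy of -2.1 kcal/mol on the same geometries. In electronic energy the step is therefore downhill, not uphill.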